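`[CH2:2]=[NH+:3][CH2-:6].c1ccc(CC[C:5]#[CH:4])cc1`

Two bonds have to be made: C2-C4 and C6-C5. Nothing has to break as drawn. C2-N3 drops to a single bond. C4-C5 is drawn triple on the left and double on the right. I write the step out in full: `[CH2:2]=[NH+:3][CH2-:6].c1ccc(CC[C:5]#[CH:4])cc1>>c1ccc(CC[C:5]2=[CH:4][CH2:2][NH:3][CH2:6]2)cc1`

The step drawn here, read from left to right, is a 1,3-dipolar cycloaddition of an azomethine ylide to an alkyne.

I read the left side atom by atom. C2 is a methylene end, double-bonded to N3. N3 carries one hydrogen and a formal plus charge. C6 is the other methylene end, single-bonded to N3, and it carries a formal minus charge. So C2, N3 and C6 make one chain of three atoms with a carbon at each end. Now the second partner. C4 carries a hydrogen. C5 carries the side chain: two methylene groups, then a phenyl ring. The phenyl ring takes no part in the bonds drawn as changing.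

Now the right side. C2 is bound to C4, the carbon with the hydrogen. C6 is bound to C5, the carbon with the side chain. N3 gets no new bond; it keeps C2, C6 and its hydrogen. I count the ring to be sure: three atoms from the chain, two from the alkyne. That makes a ring of five atoms, and it holds one double bond, C4-C5. The formal charges are gone.

That settles the drawing. Now I walk the path from the reactant end.

My ground for every number: the level is B3LYP-D3(BJ)/def2-SVP in the gas phase, the energies are given in electronic energy and a barrier is counted from the complex of the two partners, unless something else is named. For the bonds, the charges are IAO charges and the bond orders are of Wiberg's kind, in the IAO basis.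

I watch the pairs C2 and C4, C6 and C5: 25% of the way along the stretch of the path in which the bonds change, the electronic energy at B3LYP-D3(BJ)/def2-SVP in the gas phase lies 6.4 kcal/mol above the complex of the two partners; C2-C4 measures 2.56 Å (bond order 0.18), C6-C5 measures 2.54 Å (0.17).

Where does the transition state lie? 29% of the stretch of the path in which the bonds change lies before the transition state.

How high is the barrier? The calculation gives a 6.5 kcal/mol barrier in electronic energy above the complex of the two partners at B3LYP-D3(BJ)/def2-SVP in the gas phase. Beside it I set a 7.7 kcal/mol barrier in electronic energy above the complex of the two partners at ωB97M-V/def2-TZVP//B3LYP-D3(BJ)/def2-SVP in the gas phase.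

How far have the bond changes come at the transition state? Judged by how far the bond changes have come at the transition state, 21% on average (under 40% early, over 60% late), the transition state is early; the per cent of the stretch says where it lies on the way, which is another measure. Along the path the bonds change in one stage.

I go on and look at the same two pairs, C2 and C4, C6 and C5, once more: 97% of the way along the stretch of the path in which the bonds change, the electronic energy at B3LYP-D3(BJ)/def2-SVP in the gas phase lies 60.6 kcal/mol below the complex of the two partners; C2-C4 measures 1.68 Å (bond order 0.94), C6-C5 measures 1.64 Å (0.94).

At 97% of that stretch the path is not yet at its end: the energy there lies 13.5 kcal/mol above the minimum at the product end of the path. Computed, the step has a reaction energy that comes to -74.1 kcal/mol in electronic energy between the minima at the two ends of the path at B3LYP-D3(BJ)/def2-SVP in the gas phase.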